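What has to be known before any barrier is worth asking about? `C[N:1]1C[C@H]([CH3:6])[C:8]1=O` is where the first reaction starts, and `C[CH2:4][N:7]1[CH2:10][C@H:11]1C` is where the second reaction starts.

What is the first of these molecules? It is a ring of four atoms: the nitrogen N1, a methylene carbon, a carbon stereocentre and the carbonyl carbon C8. N1 is bonded to C8, and C8 bears the oxygen, which makes the ring a cyclic amide. N1 also bears a methyl group. The stereocentre stands next to C8 and bears the methyl carbon C6. H6 is one of the hydrogens on C6.

And the other molecule? It is a ring of three atoms, an aziridine: the nitrogen N7, the methylene carbon C10 and the stereocentre C11. N7 bears an ethyl group whose methylene carbon is C4. C11 bears a methyl group. There is no oxygen in this molecule and no double bond.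

Which bonds have to change? The whole of the first reaction is `C[N:1]1C[C@H]([CH3:6])[C:8]1=O>>C[NH:1]C[C@H]1[C:8](=O)[CH2:6]1`. C6-C8 forms and N1-H6 forms; C6-H6 breaks and N1-C8 breaks. The hydrogen H6 leaves the methyl carbon and ends on the nitrogen. C8 lets go of N1 and takes C6 in its place. What is there at the end that was absent at the start? There is a ring of three carbons, made of the stereocentre, C8 and C6, with the oxygen still on C8: a cyclopropanone. The nitrogen N1 now sits in a side chain, as a secondary amine with the former H6 on it. At the transition state the reacting atoms form a ring of four atoms.

The whole of the second reaction is `C[CH2:4][N:7]1[CH2:10][C@H:11]1C>>C[CH2:4][CH2:10]/[N:7]=[CH:11]/C`. C4-C10 forms, C10-C11 breaks, C4-N7 breaks, and N7-C11 rises to a double bond. The ethyl group leaves N7 by its carbon C4 and ends on C10, while C10 stays on N7. The nitrogen N7 then bears a propyl chain on one side and is doubly bonded to C11 on the other. The end is an open-chain imine with no ring at all. Here too the reacting atoms form a ring of four atoms at the transition state.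

Where are the two alike, going by the drawings alone? Both start from a small ring that holds a nitrogen, and in both a carbon stereocentre of that ring bears a methyl group. In both, a bond at the nitrogen breaks and a new carbon-carbon bond forms. Where do they part? One starting ring has four atoms and a carbonyl group, the other has three atoms and no oxygen. One product holds a new ring, the other is a chain. One nitrogen gives up a ring bond, the other gives up its bond to the ethyl group while the ring opens between two carbons. One product has a new bond from nitrogen to hydrogen, the other a new carbon-nitrogen double bond. Among these many differences, one can be put in a line: in the first reaction a hydrogen is among the atoms whose bonds form or break, in the second reaction none is; both start from one molecule and end as one.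

How high is each barrier, and in which kind of energy? Before that, at which level, and counted from where?

All barriers here stand at ωB97M-V/def2-TZVP on geometries from B3LYP-D3(BJ)/def2-SVP in the gas phase; each barrier is counted from the minimum at the reactant end of the path. The frequencies at B3LYP-D3(BJ)/def2-SVP give the zero-point and thermal terms; the temperature is 298.15 K. For the first reaction, in kcal/mol: 88.9 in electronic energy, 85.4 with zero-point energy, 85.1 as an enthalpy, 86.1 as a free energy (harmonic, 1 atm), 86.0 as a free energy (low modes after Grimme, 1 M). From electronic energy to free energy, the second reaction's barrier in kcal/mol reads 91.9, 89.4 (zero-point energy added), 89.4 (enthalpy), 89.5 (free energy, harmonic, 1 atm), 89.5 (free energy, low modes after Grimme, 1 M).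

What does the zero-point energy do to each of the two barriers? Adding zero-point energy moves the first reaction's barrier by -3.5 kcal/mol and the second reaction's by -2.5 kcal/mol: the first reaction's step is the lower by 1.0 kcal/mol. What comes next, on the way from enthalpy to free energy? From enthalpy to free energy (harmonic, 1 atm) the first reaction's barrier shifts by +1.0 kcal/mol and the second's by +0.1 kcal/mol: the two steps are about the same.

Is a zero-point step of such a size ordinary among reactions of the same sort? That question needs a population to set each step against. The first reaction's zero-point step, -3.5 kcal/mol, lies between the first and the last tenth of the 2,900 computed reactions from one molecule with a hydrogen among the atoms whose bonds form or break: median -3.7 kcal/mol, first and last tenth -5.5 kcal/mol and -2.6 kcal/mol. -2.5 kcal/mol is the second reaction's zero-point step; the 4,051 computed reactions from one molecule with no hydrogen among the atoms whose bonds form or break have a median of -1.8 kcal/mol, with the first tenth at -3.3 kcal/mol and the last at -0.8 kcal/mol: it lies between the two tenths.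

The fifth kind of energy also moves the standard state. What does that move do here? A move of the standard state from 1 atm to 1 M changes neither free-energy barrier: one species goes in and one saddle point comes out in each reaction.

How does the gap between the two barriers stand at the start and at the end of the five kinds of energy? The first reaction's barrier less the second's is -3.0 kcal/mol in electronic energy and -3.5 kcal/mol in free energy (low modes after Grimme, 1 M): the gap moves by less than 1.0 kcal/mol.

One pair is one pair. How often does the zero-point step fall this way round among pairs of this kind? As in 81 of 100 pairs of this kind, the reaction with a hydrogen among the atoms whose bonds form or break has the lower zero-point step.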